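The question is how high the barrier of this step is, and how that number depends on the kind of energy and the level chosen.

The structures are `F[C@@H:9]([CH:3]=[CH2:8])[CH2:4][C:6](c1ccccc1)=[CH2:7]>>F/[CH:9]=[CH:3]/[CH2:8][CH2:7][C:6](c1ccccc1)=[CH2:4]`. A fluorine sits on C9, which also carries C3 and C4. C3 is doubly bonded to the methylene end C8. C4 leads to C6, which bears a phenyl group and is doubly bonded to the methylene end C7. The new bond C8-C7 forms and C9-C4 breaks. C3-C9 rises to a double bond and C4-C6 rises to a double bond, while C8-C3 drops to a single bond and C6-C7 drops to a single bond. As drawn, from left to right, this step is a Cope rearrangement. The reacting atoms form a ring of six atoms, with a chair shape at the saddle point.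

The forecaster reasoned that the fluorine on C9 would weaken the breaking bond by induction. It reasoned that the phenyl group on C6 would stabilise the saddle point by conjugation with the developing allylic system. Both effects should place the barrier below that of an unsubstituted parent. For the energy of the step, the forecaster reasoned that the product's trans vinyl fluoride would be the more substituted alkene. It also judged fluorine to be better placed on a doubly bonded carbon than in an allylic position. The styrene unit would be preserved, and the step should run downhill.

Here the level is ωB97M-V/def2-TZVP//B3LYP-D3(BJ)/def2-SVP in the gas phase, energies are told in electronic energy and a barrier is measured from the reactant at its lowest located minimum, save where something else is named. The step has a barrier that comes to 37.8 kcal/mol in electronic energy above the reactant at its lowest located minimum at ωB97M-V/def2-TZVP//B3LYP-D3(BJ)/def2-SVP in the gas phase. The blind forecast of 27.0 kcal/mol for the barrier in electronic energy above the reactant at its lowest located minimum at ωB97M-V/def2-TZVP//B3LYP-D3(BJ)/def2-SVP in the gas phase proved 10.8 kcal/mol too low.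

Adding zero-point energy, the calculation arrives at a barrier that comes to 37.5 kcal/mol in electronic energy with zero-point energy above the reactant at its lowest located minimum at ωB97M-V/def2-TZVP//B3LYP-D3(BJ)/def2-SVP in the gas phase. Enthalpy gives a barrier that comes to 36.7 kcal/mol in enthalpy above the reactant at its lowest located minimum at ωB97M-V/def2-TZVP//B3LYP-D3(BJ)/def2-SVP in the gas phase. Free energy gives a barrier that comes to 39.0 kcal/mol in free energy (harmonic, 1 atm) above the reactant at its lowest located minimum at ωB97M-V/def2-TZVP//B3LYP-D3(BJ)/def2-SVP in the gas phase. The treatment of the low modes brings a barrier that comes to 38.5 kcal/mol in free energy (low modes after Grimme, 1 atm) above the reactant at its lowest located minimum at ωB97M-V/def2-TZVP//B3LYP-D3(BJ)/def2-SVP in the gas phase. The standard state of a free energy for dissolved species is the reference concentration at which every species is taken to stand. On the molar standard state the step has a barrier that comes to 39.0 kcal/mol in free energy (harmonic, 1 M) above the reactant at its lowest located minimum at ωB97M-V/def2-TZVP//B3LYP-D3(BJ)/def2-SVP in the gas phase, and the low-mode treatment brings a barrier that comes to 38.5 kcal/mol in free energy (low modes after Grimme, 1 M) above the reactant at its lowest located minimum at ωB97M-V/def2-TZVP//B3LYP-D3(BJ)/def2-SVP in the gas phase.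

Turning to the level of theory, one set of structures, the saddle point and the minima on both sides as optimised at B3LYP-D3(BJ)/def2-SVP, gives a barrier in electronic energy above the reactant at its lowest located minimum in the gas phase of 30.8 kcal/mol at B3LYP-D3(BJ)/def2-SVP, 32.1 kcal/mol at B3LYP/6-31G(d), 32.4 kcal/mol at B3LYP-D3(BJ)/def2-TZVP, 34.6 kcal/mol at ωB97X-D/def2-SVP and 37.8 kcal/mol at ωB97M-V/def2-TZVP. Taken one at a time, from B3LYP-D3(BJ)/def2-SVP to B3LYP/6-31G(d)//B3LYP-D3(BJ)/def2-SVP the barrier, counted from the reactant at its lowest located minimum, rises by 1.3 kcal/mol; both barriers are in electronic energy in the gas phase. Likewise, from B3LYP-D3(BJ)/def2-SVP to B3LYP-D3(BJ)/def2-TZVP//B3LYP-D3(BJ)/def2-SVP the barrier, counted from the reactant at its lowest located minimum, rises by 1.6 kcal/mol; both barriers are in electronic energy in the gas phase. In the same way, from B3LYP-D3(BJ)/def2-SVP to ωB97X-D/def2-SVP//B3LYP-D3(BJ)/def2-SVP the barrier, counted from the reactant at its lowest located minimum, rises by 3.8 kcal/mol; both barriers are in electronic energy in the gas phase.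

As for where the step leads, the blind forecast of -5.0 kcal/mol for the reaction energy in electronic energy between the reactant and the product, each at its lowest located minimum at ωB97M-V/def2-TZVP//B3LYP-D3(BJ)/def2-SVP in the gas phase proved 5.7 kcal/mol too low. The step has a reaction energy that comes to 0.7 kcal/mol in electronic energy between the reactant and the product, each at its lowest located minimum at ωB97M-V/def2-TZVP//B3LYP-D3(BJ)/def2-SVP in the gas phase. The path shows a reaction energy that comes to 1.0 kcal/mol in electronic energy between the minima at the two ends of the path at ωB97M-V/def2-TZVP//B3LYP-D3(BJ)/def2-SVP in the gas phase. The same path also shows a reaction energy that comes to -0.1 kcal/mol in electronic energy between the minima at the two ends of the path at B3LYP-D3(BJ)/def2-SVP in the gas phase.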